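Trust nothing but the drawing to begin with: `FC(F)[C:4](CCC/[CH:6]=[CH:7]/[CH:5]=[CH2:3])=[CH2:9]>>FC(F)[C@@:4]12CCC[C@@H:6]1[CH:7]=[CH:5][CH2:3][CH2:9]2`. C4 bears a difluoromethyl group and a double bond to the methylene end C9. A chain of three methylene groups joins C4 to C6. C6 carries one hydrogen and stands at one end of the conjugated run C6, C7, C5, C3, and C3 is a methylene end as well. The step drawn here, read from left to right, is an intramolecular Diels-Alder reaction. Two bonds form, C3-C9 and C6-C4. C5-C7 rises to a double bond, while C3-C5, C7-C6 and C9-C4 each drops to a single bond.

What would one expect from these structures alone? The forecaster reasoned that the two methylene ends C3 and C9 would meet with ease. It reasoned that C6 and C4 would meet with more difficulty, since C4 would become a quaternary centre and the short tether would constrain the contact. It expected C3-C9 to change before C6-C4. It expected the conjugated run to keep the two events coupled, so that the path would run in one stage with no intermediate. The forecaster judged that the C4-C9 alkene would lack strong activation, and it reasoned that the tether would cost something. The barrier should carry both costs, though the intramolecular link should help. The forecaster reasoned that bond formation would be partial but substantial at the transition state, so it expected a central position.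

Now the calculation. The setting, unless another is named: electronic energy, B3LYP-D3(BJ)/def2-SVP, the gas phase, with a barrier measured from the minimum at the reactant end of the path. By bond order is meant the Wiberg bond order in the IAO basis, by charge the IAO charge.

How far apart do C3 and C9 stand, and C6 and C4? 1% of the way along the stretch of the path in which the bonds change, the electronic energy at B3LYP-D3(BJ)/def2-SVP in the gas phase lies 9.0 kcal/mol above the minimum at the reactant end of the path; C3-C9 measures 2.72 Å (bond order 0.06), C6-C4 measures 2.72 Å (0.04).

Where does the transition state lie? The transition state is reached at 44% of the stretch of the path in which the bonds change. The blind forecast that the transition state would be central does not hold: the two forming bonds have made 35% of their change in bond order at the transition state, on average: by that measure (under 40% early, over 60% late) it is early; where it lies on the way, in per cent of the stretch, is another measure.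

How high is the climb to that saddle point? One answer is a barrier that comes to 23.2 kcal/mol above the minimum at the reactant end of the path, in electronic energy at ωB97M-V/def2-TZVP//B3LYP-D3(BJ)/def2-SVP in the gas phase. A second answer is a barrier that comes to 18.6 kcal/mol above the minimum at the reactant end of the path, in electronic energy at B3LYP-D3(BJ)/def2-SVP in the gas phase. The blind forecast of 25.0 kcal/mol for the barrier in electronic energy above the minimum at the reactant end of the path at B3LYP-D3(BJ)/def2-SVP in the gas phase lies 6.4 kcal/mol over the calculated value.

Do C3-C9 and C6-C4 change together, or one after the other? C3-C9 is half changed at 50% of the stretch of the path in which the bonds change. Beside it, C6-C4 is half changed at 57% of that stretch. Turning to the sequence: the blind forecast that C3-C9 would change before C6-C4 along the path has the numbers leaning in its favour: they put C3-C9 ahead, though not by enough on every measure for a firm call.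

How many stages does the path run in? The forecast that the path would run in one stage holds: the path runs in one stage.

What remains of the gaps at C3-C9 and C6-C4? 96% of the way along the stretch of the path in which the bonds change, the electronic energy at B3LYP-D3(BJ)/def2-SVP in the gas phase lies 20.6 kcal/mol below the minimum at the reactant end of the path; C3-C9 measures 1.59 Å (bond order 0.97), C6-C4 measures 1.80 Å (0.87). The point at 96% of that stretch is not the path's end: its energy stands 18.9 kcal/mol above the minimum at the product end of the path. The calculation finds a -39.5 kcal/mol reaction energy between the minima at the two ends of the path, in electronic energy at B3LYP-D3(BJ)/def2-SVP in the gas phase.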